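In `[C-:2]#[N+:6][c:5]1cccc(OC)c1` a benzene ring carries a methoxy group and, meta to it, an isocyano group bound through N6 to the ring carbon C5. N6 bears a formal positive charge and the terminal atom C2 a formal negative one. The product `COc1ccc[c:5]([C:2]#[N:6])c1` has the same ring and the same methoxy group, but C5 now holds a cyano group through C2, and N6 stands at the end of the chain. In the step, C5-C2 forms and C5-N6 breaks, while C2 and N6 stay joined to each other.

From these structures one would expect the aryl group to shift from N6 to C2 while the triple bond between them stays largely intact. The forecaster pictured C5 bridging both atoms at the saddle point. It reasoned that the bond to N6 would be partly broken before the bond to C2 is much formed. The linear isocyano group would also have to bend, and the forecaster argued that the barrier should come from both demands. The forecaster expected the meta methoxy group to leave the barrier essentially unchanged. For the overall change, the forecaster reasoned that the step should run downhill. It reasoned that the divalent isocyanide carbon would become a normal tetravalent nitrile carbon and that the formal charges would vanish.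

Barriers are counted from the reactant at its lowest located minimum; unless something else is named they are given in electronic energy, in the gas phase, at ωB97M-V/def2-TZVP//B3LYP-D3(BJ)/def2-SVP. For the shift of the aryl group, the calculation gives a barrier of 37.2 kcal/mol in electronic energy above the reactant at its lowest located minimum at ωB97M-V/def2-TZVP//B3LYP-D3(BJ)/def2-SVP in the gas phase. The blind forecast of 37.0 kcal/mol for the barrier in electronic energy above the reactant at its lowest located minimum at ωB97M-V/def2-TZVP//B3LYP-D3(BJ)/def2-SVP in the gas phase lies 0.2 kcal/mol under the calculated value and counts as a hit. The overall change has a reaction energy in electronic energy between the separate, relaxed molecules of the two sides at ωB97M-V/def2-TZVP//B3LYP-D3(BJ)/def2-SVP in the gas phase that comes to -19.7 kcal/mol. The blind forecast of -21.0 kcal/mol for the reaction energy in electronic energy between the separate, relaxed molecules of the two sides at ωB97M-V/def2-TZVP//B3LYP-D3(BJ)/def2-SVP in the gas phase lies 1.3 kcal/mol under the calculated value and counts as a hit.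

Further numbers belong to the same saddle point. The vibrations enter with a barrier of 35.5 kcal/mol in electronic energy with zero-point energy above the reactant at its lowest located minimum at ωB97M-V/def2-TZVP//B3LYP-D3(BJ)/def2-SVP in the gas phase. Thermal terms then give a barrier of 35.4 kcal/mol in enthalpy above the reactant at its lowest located minimum at ωB97M-V/def2-TZVP//B3LYP-D3(BJ)/def2-SVP in the gas phase. The next kind of energy brings a barrier of 35.7 kcal/mol in free energy (harmonic, 1 atm) above the reactant at its lowest located minimum at ωB97M-V/def2-TZVP//B3LYP-D3(BJ)/def2-SVP in the gas phase. The change of standard state gives a barrier of 35.7 kcal/mol in free energy (harmonic, 1 M) above the reactant at its lowest located minimum at ωB97M-V/def2-TZVP//B3LYP-D3(BJ)/def2-SVP in the gas phase. The treatment of low modes after Grimme gives each vibration an entropy between that of a harmonic oscillator and that of a free rotor, closer to the rotor the softer the vibration, while zero-point energy and enthalpy stay harmonic. That treatment yields a barrier of 35.7 kcal/mol in free energy (low modes after Grimme, 1 atm) above the reactant at its lowest located minimum at ωB97M-V/def2-TZVP//B3LYP-D3(BJ)/def2-SVP in the gas phase. At the other standard state the calculation arrives at a barrier of 35.7 kcal/mol in free energy (low modes after Grimme, 1 M) above the reactant at its lowest located minimum at ωB97M-V/def2-TZVP//B3LYP-D3(BJ)/def2-SVP in the gas phase. Going from electronic energy to free energy (low modes after Grimme, 1 M) at B3LYP-D3(BJ)/def2-SVP in the gas phase lowers the barrier, counted from the reactant at its lowest located minimum, by 1.5 kcal/mol.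

The geometries can stay fixed while the method of the energy changes. The barrier in electronic energy above the reactant at its lowest located minimum in the gas phase, always with the saddle point and the minima on both sides as optimised at B3LYP-D3(BJ)/def2-SVP, comes to 42.1 kcal/mol at B3LYP-D3(BJ)/def2-SVP, 38.4 kcal/mol at M06-2X/6-31G(d), 42.2 kcal/mol at ωB97X-D/def2-SVP and 37.2 kcal/mol at ωB97M-V/def2-TZVP. Taken singly, set against B3LYP-D3(BJ)/def2-SVP, M06-2X/6-31G(d)//B3LYP-D3(BJ)/def2-SVP lowers the barrier, counted from the reactant at its lowest located minimum, by 3.7 kcal/mol, both in electronic energy in the gas phase. In the same way, set against B3LYP-D3(BJ)/def2-SVP, ωB97X-D/def2-SVP//B3LYP-D3(BJ)/def2-SVP moves the barrier, counted from the reactant at its lowest located minimum, by 0.1 kcal/mol, which counts as about the same, both in electronic energy in the gas phase.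

Continuum models of a solvent come last. For acetonitrile, going from the gas phase to a conductor-like polarizable continuum model of acetonitrile at B3LYP-D3(BJ)/def2-SVP, in electronic energy, moves the barrier, counted from the reactant at its lowest located minimum, by 0.2 kcal/mol, which counts as about the same, and going from the gas phase to the SMD (solvation model based on density) continuum model of acetonitrile at B3LYP-D3(BJ)/def2-SVP, in electronic energy, moves the barrier, counted from the reactant at its lowest located minimum, by 0.6 kcal/mol, which counts as about the same. For toluene, going from the gas phase to a conductor-like polarizable continuum model of toluene at B3LYP-D3(BJ)/def2-SVP, in electronic energy, moves the barrier, counted from the reactant at its lowest located minimum, by 0.1 kcal/mol, which counts as about the same, and going from the gas phase to the SMD (solvation model based on density) continuum model of toluene at B3LYP-D3(BJ)/def2-SVP, in electronic energy, moves the barrier, counted from the reactant at its lowest located minimum, by 0.3 kcal/mol, which counts as about the same.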